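How high is the barrier for the step `C[C:9]([CH3:10])=[CH:1][CH-:6][N+:4]#[C:2]c1ccoc1>>C[C:9](=[CH2:10])/[CH:1]=[CH:6]\[N:4]=[CH:2]\c1ccoc1`, and where does the moving hydrogen stand at its top?

The step drawn here, read from left to right, is a [1,6] shift of hydrogen from a methyl group, cis to the dipole on the far carbon of the vinyl group, to the nitrile carbon of a C-vinyl nitrile ylide, giving a 2-azatriene.

What do the structures demand? In the reactant, C9 carries two methyl groups and is doubly bonded to C1. C1 is bonded to C6, which bears the formal negative charge, and C6 is bonded to N4, which bears the formal positive charge. N4 is triply bonded to C2, and C2 carries a furan ring. H10 is bonded to C10, one of the two methyl carbons. In the product the former H10 stands on C2: H10-C2 forms and H10-C10 breaks. The drawing also moves the double bonds along the chain: C10-C9 rises to a double bond, C9-C1 drops to a single bond, C1-C6 rises to a double bond, and N4-C2 drops from a triple to a double bond.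

Does all of this happen in one event, or does the path stop at an intermediate on the way? In the calculation, the path has a single stage.

What, then, does the saddle point look like around H10? The optimised structure has lengths of 1.42 Å for H10-C2 and 1.30 Å for H10-C10 at the transition state. The two ends of the path give the scale, with H10-C10 measuring 1.11 Å at the reactant end of the path and H10-C2 measuring 1.10 Å at the product end of the path.

Bond orders come next, and the charges are IAO charges and the bond orders are of Wiberg's kind, in the IAO basis, at B3LYP-D3(BJ)/def2-SVP. How far has each of the two bonds come at the saddle point? H10-C2 stands at 43% of its change in bond order at the transition state, and H10-C10 stands at 44% of its change in bond order. At the transition state, H10-C10 and H10-C2 are about equally far along, and the transition state is central.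

And the bonds of the chain, at that same point? There the calculation finds a bond order of 1.24 for C10-C9 at the transition state, a bond order of 1.52 for C9-C1 and a bond order of 1.30 for C1-C6. The bond from C6 to N4 is drawn single on both sides, and the same point has a bond order of 1.44 for C6-N4.

What charge does H10 carry as it crosses? The path has H10 with a charge of 0.13 e at the reactant end of the path and H10 with a charge of 0.13 e at the transition state. The receiving atom shows C2 with a charge of -0.07 e at the reactant end of the path and C2 with a charge of 0.01 e at the transition state.

How high, then, is the climb? Energies are given in electronic energy at ωB97M-V/def2-TZVP//B3LYP-D3(BJ)/def2-SVP in the gas phase and a barrier is counted from the reactant at its lowest located minimum, unless something else is named. The climb to the saddle point comes out as a barrier of 16.8 kcal/mol in electronic energy above the reactant at its lowest located minimum at ωB97M-V/def2-TZVP//B3LYP-D3(BJ)/def2-SVP in the gas phase.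

Where does the step end? The path closes on the product `C=C(C)/C=C\N=C\c1ccoc1`, with a reaction energy of -26.3 kcal/mol in electronic energy between the reactant and the product, each at its lowest located minimum at ωB97M-V/def2-TZVP//B3LYP-D3(BJ)/def2-SVP in the gas phase.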